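Read the drawings first. `N#CC[N:6]=[N+:7]=[N-:3]` is the azide, a chain of three nitrogens: N6 carries the cyanomethyl group, N7 in the middle has the formal plus charge, and N3 is the bare end with the formal minus charge. `CN(C)C(=O)[CH:8]=[C:4](C)C` is the alkene, with one double bond between C8 and C4. C8 bears a hydrogen and the dimethylcarbamoyl group. C4 bears two methyl groups and no hydrogen.

The two ends of the chain have to meet the two ends of the alkene, and a ring of five atoms closes, made of N3, N7, N6, C4 and C8. There are two ways to line this up. One way joins N6 to C4 and N3 to C8, drawn as `N#CC[N:6]=[N+:7]=[N-:3].CN(C)C(=O)[CH:8]=[C:4](C)C>>CN(C)C(=O)[C@H:8]1[N:3]=[N:7][N:6](CC#N)[C:4]1(C)C`. That puts the dimethylcarbamoyl-bearing carbon at the terminal nitrogen, with the product `CN(C)C(=O)[C@H:8]1[N:3]=[N:7][N:6](CC#N)[C:4]1(C)C`. In this ring C4, with its two methyl groups, is bonded to N6, with its cyanomethyl group. I'll call this the terminal nitrogen path.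

The other way joins N6 to C8 and N3 to C4. Now the dimethylcarbamoyl-bearing carbon sits at the substituted nitrogen, and the product is `CN(C)C(=O)[C@H:8]1[N:6](CC#N)[N:7]=[N:3][C:4]1(C)C`. Here C4 is bonded to the bare N3. Call this one the substituted nitrogen path. On either path two bonds form, and C4-C8 and N6-N7 each drop to a single bond.

What would one guess from the structures alone? The forecaster reasoned that the cyanomethyl group would draw electron density out of the azide. It reasoned that the carbamoyl group would polarize the alkene and leave C4 as the electrophilic end. The forecaster expected that the filled orbital of the azide, which it mistakenly took to be concentrated on N3 (in an azide that orbital is larger on the substituted nitrogen, here N6), would meet the empty orbital of the alkene, largest on C4. On that mistaken premise, the pairing would join N3 to C4 and N6 to C8. The forecaster argued that the opposite pairing would set the cyanomethyl group on N6 right beside the two methyl groups on C4. The forecaster expected that the substituted nitrogen path would have the lower barrier, by a clear gap.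

Unless something else is named, barriers are counted from the separated molecules and given in electronic energy, in the gas phase, at ωB97M-V/def2-TZVP//B3LYP-D3(BJ)/def2-SVP. As to the two barrier heights, the blind forecast that the dimethylcarbamoyl-bearing carbon at substituted nitrogen path would have the lower barrier holds: the barrier in electronic energy above the separated molecules at ωB97M-V/def2-TZVP//B3LYP-D3(BJ)/def2-SVP in the gas phase on the dimethylcarbamoyl-bearing carbon at substituted nitrogen path, 15.4 kcal/mol, is lower than that on the dimethylcarbamoyl-bearing carbon at terminal nitrogen path, 17.5 kcal/mol. The blind forecast of 3.5 kcal/mol for the gap by which the dimethylcarbamoyl-bearing carbon at substituted nitrogen path would lie below the other, both barriers taken in electronic energy above the separated molecules at ωB97M-V/def2-TZVP//B3LYP-D3(BJ)/def2-SVP in the gas phase, came out 1.4 kcal/mol too large, which counts as a hit.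

Now the saddle points themselves. For the bonds and charges, the bond orders are of Wiberg's kind, in the IAO basis and the charges are IAO charges, at B3LYP-D3(BJ)/def2-SVP. Both transition states have the reacting atoms in a ring of five atoms, and in both the carbonyl of the dimethylcarbamoyl group is s-cis to the reacting C4-C8 double bond. How far have the new bonds come? On the terminal nitrogen path, N6-C4 stands at 32% of its change in bond order at the transition state of the dimethylcarbamoyl-bearing carbon at terminal nitrogen path, and N3-C8 stands at 35% of its change in bond order. Turning to the other path, N6-C8 stands at 33% of its change in bond order at the transition state of the dimethylcarbamoyl-bearing carbon at substituted nitrogen path, and N3-C4 stands at 40% of its change in bond order. The transition state is early in both paths.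

The verdict between the two: the dimethylcarbamoyl-bearing carbon at substituted nitrogen path is favoured over the dimethylcarbamoyl-bearing carbon at terminal nitrogen path, of the paths computed, and the barrier in electronic energy above the separated molecules at ωB97M-V/def2-TZVP//B3LYP-D3(BJ)/def2-SVP in the gas phase of the dimethylcarbamoyl-bearing carbon at substituted nitrogen path lies 2.1 kcal/mol below that of the dimethylcarbamoyl-bearing carbon at terminal nitrogen path.

What sets the two saddle points apart? Start with the nitrogen ends: the two paths are about the same in the charge on N6 and the charge on N3, all at the transition state. And the carbon ends of the alkene? The terminal nitrogen path shows 0.12 e on C4 at the transition state of the dimethylcarbamoyl-bearing carbon at terminal nitrogen path and -0.22 e on C8. The substituted nitrogen path shows 0.07 e on C4 at the transition state of the dimethylcarbamoyl-bearing carbon at substituted nitrogen path and -0.17 e on C8.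

Turning to the finished rings, the reaction energy in electronic energy between the separate, relaxed molecules of the two sides at ωB97M-V/def2-TZVP//B3LYP-D3(BJ)/def2-SVP in the gas phase on the dimethylcarbamoyl-bearing carbon at substituted nitrogen path, -34.7 kcal/mol, is lower than that on the dimethylcarbamoyl-bearing carbon at terminal nitrogen path, -31.0 kcal/mol. A second pair of barriers to keep beside the gap: the barrier in electronic energy above the separated molecules at B3LYP-D3(BJ)/def2-SVP in the gas phase on the dimethylcarbamoyl-bearing carbon at terminal nitrogen path, 10.8 kcal/mol, is higher than that on the dimethylcarbamoyl-bearing carbon at substituted nitrogen path, 8.5 kcal/mol.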